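`O=[C:6]1[CH:1]=[C:5](c2ccncc2)[C@@H:7]1F>>O=[C:6]=[CH:1]/[C:5](c1ccncc1)=[CH:7]\F`

`COC[C:5]1=[CH:1][C:6](=O)[C@H:7]1F>>COC/[C:5]([CH:1]=[C:6]=O)=[CH:7]/F`

The pair shown is made of two reactions of a single class: from left to right as drawn, an electrocyclic ring opening of a cyclobutenone to a vinylketene each time.

The single change between the two reactions is the group on C5: a 4-pyridyl ring in the 4-pyridyl member, a methoxymethyl group in the methoxymethyl member. The left-hand side of each reaction is a cyclobutenone, a four-membered carbon ring with one ketone carbonyl. In it C6 carries the carbonyl oxygen, C7 carries the fluorine, and C1 and C5 share the ring double bond; C6 is bonded to C1 and C7, and C5 to C1 and C7. The right-hand side of each reaction is an open-chain vinylketene: the chain runs from the oxygen through C6, C1 and C5 to C7, with the fluorine at the chain end. In both members C6-C7 breaks and the ring is gone. C6-C1 rises to a double bond, which gives the ketene unit with the oxygen on C6. C5-C7 rises to a double bond, and C1-C5 drops to a single bond. On the left-hand side the changed group stands on C5, a ring atom whose bonds change, next to C7, one end of the broken bond. On the right-hand side it stands on the same atom, now a chain carbon joined by a single bond to C1 and by a double bond to C7.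

Reactants and products keep the structures optimised at B3LYP-D3(BJ)/def2-SVP, at whichever level their energy is computed; both reaction energies are defined alike: the difference between the reactant and the product, each at its lowest located minimum, with the left-hand side subtracted; only the level changes; the reaction energies stay electronic and in the gas phase; a difference of 1.0 kcal/mol or less is too close to call; above that, the lower reaction energy is the more negative or less positive one. At B3LYP/def2-SVP, -2.6 kcal/mol is computed as the reaction energy of the 4-pyridyl member, -7.5 kcal/mol as that of the methoxymethyl member; the difference comes to 4.9 kcal/mol, and the lower value belongs to the methoxymethyl member. For the reaction energy at B3LYP-D3(BJ)/def2-SVP the calculation returns -3.7 kcal/mol for the 4-pyridyl member and -7.7 kcal/mol for the methoxymethyl member, so that the methoxymethyl member lies 4.0 kcal/mol lower. Subtracting the 4-pyridyl member's reaction energy from the methoxymethyl member's gives the energy of a formal exchange: the methoxymethyl member's reaction forwards, the 4-pyridyl member's backwards. Between B3LYP/def2-SVP and B3LYP-D3(BJ)/def2-SVP the shifts in reaction energy are -1.1 kcal/mol for the 4-pyridyl member, -0.2 kcal/mol for the methoxymethyl member; the difference between the two changes by 0.9 kcal/mol, from -4.9 kcal/mol to -4.0 kcal/mol. Within the class (350 counted pairs from 307 reactions), 0.4 kcal/mol is the median size of a difference's change, 0.6 kcal/mol that of a reaction energy's shift; in eight pairs out of ten the change is 0.8 kcal/mol or less; 253 pairs can be ranked at B3LYP/def2-SVP, and at B3LYP-D3(BJ)/def2-SVP the ranking is unchanged in 238, reversed in none and lost, as too close, in 15; this pair was itself counted. If a further pair from the class is to be judged, the difference at B3LYP-D3(BJ)/def2-SVP can be put equal to the one at B3LYP/def2-SVP, a rule that is off by 0.8 kcal/mol or less eight times out of ten; in 238 of the 253 ranked pairs the lower member stays the same; the 0.4 kcal/mol of a difference compares with 0.6 kcal/mol for a reaction energy on its own: larger, though not double; the 0.8 kcal/mol reflects how the differences scatter, not how accurate either level is. This pair's own difference changes by 0.9 kcal/mol between the two settings, outside the rule's 0.8 kcal/mol; at B3LYP/def2-SVP as at B3LYP-D3(BJ)/def2-SVP, the lower reaction energy belongs to the methoxymethyl member.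

How often such an estimate holds was counted on some computed cases of the class; for further cases it may hold less often.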